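Which bonds have to change in `C[C:10]1=[CH:6][CH2:7][C:5](c2ncco2)=[CH:11][CH2:3]1>>C[c:10]1[cH:6][cH:7][c:5](-c2ncco2)[cH:11][cH:3]1.[H][H]`?

H7-H3 is the new bond, and H7-C7 and C3-H3 are the two bonds that break. The step drawn here, read from left to right, is a loss of dihydrogen from a cyclohexa-1,4-diene to an arene.

The reactant is a six-membered carbon ring whose double bonds are C6-C10 and C11-C5. C7 and C3 are the two ring carbons that carry two hydrogens each, H7 being one of the pair on C7 and H3 one of the pair on C3, and these two carbons lie para to each other. C7 stands between C6, which carries one hydrogen, and C5, which carries an oxazole ring, joined through the oxazole carbon that lies between nitrogen and oxygen. C3 stands between C11, which carries one hydrogen, and C10, which carries a methyl group. Two molecules stand on the product side. One is dihydrogen, made up of H7 and H3. The other is the arene, a benzene ring whose methyl group and oxazole ring are para to each other. C7-C6, C7-C5, C10-C3 and C3-C11 are single bonds in the reactant and gain double-bond character in the arene.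

Electronic energies in the gas phase are used throughout; a reaction energy is the difference between the separate, relaxed molecules of the two sides; the geometries come from B3LYP-D3(BJ)/def2-SVP and stay the same at both levels. This step's reaction energy is 0.5 kcal/mol at B3LYP-D3(BJ)/def2-SVP and -1.3 kcal/mol at B3LYP-D3(BJ)/def2-TZVP: a shift of -1.8 kcal/mol; so the reaction energy changes sign with the level. Among the 117 steps counted for this class, the median shift is -1.9 kcal/mol and eight of ten fall between -2.1 kcal/mol and -1.6 kcal/mol; among those counted, this step lies inside that span. On a further step of the class, take 1.9 kcal/mol off the value at B3LYP-D3(BJ)/def2-SVP, and the result estimates its reaction energy at B3LYP-D3(BJ)/def2-TZVP, usually to within 0.3 kcal/mol, as far as that span reaches from the median; the margin tells how well the one level can stand in for the other in this class, not how accurate either is. For this step the rule yields 0.5 kcal/mol less 1.9 kcal/mol, that is -1.4 kcal/mol, against -1.3 kcal/mol at B3LYP-D3(BJ)/def2-TZVP, 0.1 kcal/mol away, inside the margin.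

How often such an estimate holds was counted on some computed cases of the class; for further cases it may hold less often.

For steps of this kind the more reliable ωB97M-V/def2-TZVP puts the reaction energy about 5 kcal/mol higher than B3LYP-D3(BJ)/def2-TZVP does, which would make it about +4 kcal/mol for this step. In electronic energy the step is therefore uphill, not downhill.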